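`O=[c:8]1[o:9][c:2](-c2ccc(C3CC3)s2)[n:4][s:5]1`

Student: How far along its path does the saddle point of this step lie, and does the step go with others of its class?

Tutor: The two bonds to name are C2-O9 and S5-C8, and both break in the step as drawn, `O=[c:8]1[o:9][c:2](-c2ccc(C3CC3)s2)[n:4][s:5]1>>O=[C:8]=[O:9].c1cc([C:2]#[N+:4][S-:5])sc1C1CC1`. The step drawn here, read from left to right, is a loss of carbon dioxide from a 1,3,4-oxathiazol-2-one to a nitrile sulfide.

Let us go through the structures slowly, starting with the reactant, `O=[c:8]1[o:9][c:2](-c2ccc(C3CC3)s2)[n:4][s:5]1`. Its ring has five atoms, and walking round it from the carbonyl carbon gives C8, O9, C2, N4 and S5, with S5 joined back to C8. C8 carries the exocyclic carbonyl oxygen, which is unlabelled, and it is bonded to both heteroatoms O9 and S5. So C8 sits between an oxygen and a sulfur of the ring. O9 has only its two ring neighbours, C8 and C2. S5 likewise has two neighbours, C8 and N4.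

The one substituent on this ring stands on C2. It is a thiophene ring, joined to C2 through a carbon next to the thiophene sulfur. That sulfur is a different atom from S5 and takes no part in the bond changes as drawn. On the other carbon next to the thiophene sulfur sits a cyclopropyl group. None of the labelled ring atoms carries a hydrogen.

Now read the two products. Breaking C2-O9 and S5-C8 cuts the ring in two places and gives two pieces. One piece holds C8, O9 and the carbonyl oxygen, and that is carbon dioxide, `O=[C:8]=[O:9]`, where C8-O9 rises to a double bond. The other piece is the open chain C2, N4, S5 in the nitrile sulfide, `[S-:5][N+:4]#[C:2]c1ccc(C2CC2)s1`. There C2 and N4 are drawn with a triple bond, N4 bears a formal positive charge and S5 a formal negative charge. The thiophene ring, with its cyclopropyl group, stays on C2 throughout.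

How far a bond has come means the share that it has made of its change in Wiberg bond order between the path's two ends; energies are electronic, at B3LYP-D3(BJ)/def2-SVP, in the gas phase, counted from the minimum at the reactant end of the path. This step's barrier is 33.6 kcal/mol and its reaction energy +7.8 kcal/mol. At the saddle point C2-O9 measures 2.05 Å (bond order 0.27) and S5-C8 measures 2.17 Å (bond order 0.54). There the two breaking bonds have come 61% of their way on the mean; in its class, 237 steps computed alike, the median is 62% and eight of ten lie between 61% and 63%: this step lies at the lower edge of that span, within a point of its end. These steps split at their median reaction energy, +8.3 kcal/mol: the less uphill half has its saddle points at a median of 62%, the other half at 62%: within a point of each other: in this class the two halves do not part; this step is of the less uphill half. Beside two other classes computed alike, from the most downhill on, each with its median reaction energy and the median of how far the bonds have come at its saddle points: 72 steps of the kind a 1,3-dipolar cycloaddition of a nitrile oxide to a thiocarbonyl group: -35.0 kcal/mol, 23%; 72 steps of the kind a 1,3-dipolar cycloaddition of a nitrile oxide to a carbonyl group: -27.9 kcal/mol, 30%; this step's own class, 237 steps: +8.3 kcal/mol, 62%. Of every 100 steps of this step's class 100 have the bond in C2-O9's place further along at the saddle point, 0 the one in S5-C8's place, and in 0 the two are level or no call can be made; in this step C2-O9 is the further along. A next step of this step's class has one point to allow for around the class's median: eight of ten or more of its steps keep within that. With the geometries unchanged, a better level, ωB97M-V/def2-TZVP, gives this step a barrier of 41.3 kcal/mol and a reaction energy of +17.7 kcal/mol. At ωB97M-V/def2-TZVP the median reaction energy for this step's class would be about +17 kcal/mol in place of +8.3 kcal/mol. At ωB97M-V/def2-TZVP the median reaction energy for the 1,3-dipolar cycloaddition of a nitrile oxide to a thiocarbonyl group would be about -45 kcal/mol in place of -35.0 kcal/mol. At ωB97M-V/def2-TZVP the median reaction energy for the 1,3-dipolar cycloaddition of a nitrile oxide to a carbonyl group would be about -38 kcal/mol in place of -27.9 kcal/mol.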